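`O=[N+]([O-])c1cccc([C@H:1]2[CH:4]=[CH:8][CH2:9][S@@:2](=O)[O:3]2)c1`

A phenyl ring bearing a nitro group sits on C1 of the starting material `O=[N+]([O-])c1cccc([C@H:1]2[CH:4]=[CH:8][CH2:9][S@@:2](=O)[O:3]2)c1`, and one extra oxygen sits on S2; the other side of the arrow shows `O=[N+]([O-])c1cccc(/[CH:1]=[CH:4]\[CH:8]=[CH2:9])c1` and `O=[S:2]=[O:3]`. The step drawn here, read from left to right, is a retro-hetero-Diels-Alder loss of sulfur dioxide from a sultine to a diene. The starting material is a six-membered ring made up of C1, C4, C8, C9, S2 and O3. C1 bears one hydrogen, the aryl group and O3, and it is joined to C4 on its other side. C4 and C8 are the alkene carbons of the ring, each with one hydrogen. C9 is a methylene group bonded to sulfur. S2 is bonded to C9 and O3, and it bears the extra oxygen through a double bond. C1 and S2 are both stereocentres as drawn. The organic product is an open chain of four carbons, C1, C4, C8 and C9, with the aryl group on C1 and a methylene end at C9. The aryl group and C8 stand cis across C1-C4 as drawn. The other product is sulfur dioxide, in which S2 bears O3 and the extra oxygen. Two bonds break: C9-S2 and C1-O3. No pair of atoms that lay apart in the starting material is bonded in the products. C4-C1 rises to a double bond, and so does C9-C8. C8-C4 drops to a single bond. O3-S2 rises to a double bond. The geometries come from B3LYP-D3(BJ)/def2-SVP and stay the same at both levels; a reaction energy is the difference between the separate, relaxed molecules of the two sides; the comparison is of electronic energies in the gas phase. The reaction energy of this step is 8.0 kcal/mol at M06-2X/def2-TZVP, 7.0 kcal/mol at ωB97M-V/def2-TZVP: a shift of -1.0 kcal/mol. Among the 326 steps counted for this class, the same change of level shifts the reaction energy by -2.0 kcal/mol in the median, by -2.5 kcal/mol to -1.1 kcal/mol in eight of ten; this step, one of those counted, lies over that span. On a further step of the class, take 2.0 kcal/mol off the value at M06-2X/def2-TZVP, and the result estimates its reaction energy at ωB97M-V/def2-TZVP, with a margin of 0.9 kcal/mol (how far the span above reaches from its median); the margin tells how well the one level can stand in for the other in this class, not how accurate either is. On this step: 8.0 kcal/mol less 2.0 kcal/mol gives 6.0 kcal/mol; at ωB97M-V/def2-TZVP the calculation gives 7.0 kcal/mol, a gap of 1.0 kcal/mol, outside the margin.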